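What could the forecaster see, and what not? It saw the structures, the bonds that change, the level, the medium and what was asked; it saw no number from the calculation. The step in question is `CC(=O)[CH:7]=[N+:1]=[N-:5].Fc1ccc(C[C:3]#[CH:4])cc1>>CC(=O)[C@H:7]1[N:1]=[N:5][C:3](Cc2ccc(F)cc2)=[CH:4]1`. The step drawn here, read from left to right, is a 1,3-dipolar cycloaddition of a diazo compound to an alkyne. Partner A is `CC(=O)[CH:7]=[N+:1]=[N-:5]`, which bears N1, N5 and C7, and partner B is `[CH:4]#[C:3]Cc1ccc(F)cc1`, which bears C3 and C4. C7 bears the acetyl group and one hydrogen and is bonded to N1, and N1 is bonded to the terminal N5. C3 bears the fluorobenzyl group, and C4 is the alkyne end with its hydrogen. As drawn, C7-C4 and N5-C3 form, and a ring of five atoms closes. In the drawn product C7-N1 is a single bond, while N1-N5 and C4-C3 are double bonds.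

What can be reasoned from that drawing alone? The forecaster reasoned that the acetyl group would draw electron density from C7 and would stabilise the starting diazo compound. The forecaster judged the alkyne to be unactivated and expected no strong polarization to help. Those points should shape the barrier, and the forecaster guessed a figure for it. The forecaster reasoned that two pi bonds would be traded for two sigma bonds and that the step would be strongly exothermic. The transition state should therefore lie early with both forming bonds still long. The forecaster pictured the diazo carbon as the more nucleophilic end and the terminal alkyne carbon as the more accessible one, and it guessed a length for C7-C4 and for N5-C3 from that.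

Now each of these has to be tested. How is a height to be counted here? Unless the sentence names something else, read every energy as electronic energy at ωB97M-V/def2-TZVP on geometries from B3LYP-D3(BJ)/def2-SVP in the gas phase and every barrier as measured from the separated molecules. Does the path pause on the way? Along the path the bonds change in one stage. How high is the saddle point, and how much does the method matter? Keeping the structures of the saddle point and of the minima on both sides as B3LYP-D3(BJ)/def2-SVP gave them, the barrier in electronic energy above the separated molecules in the gas phase is 13.1 kcal/mol at B3LYP-D3(BJ)/def2-SVP, 11.2 kcal/mol at B3LYP-D3(BJ)/6-31G(d), 16.6 kcal/mol at M06-2X/6-311+G(d,p), 19.0 kcal/mol at M06-2X/def2-TZVP and 16.8 kcal/mol at ωB97M-V/def2-TZVP. The blind forecast of 19.5 kcal/mol for the barrier in electronic energy above the separated molecules at ωB97M-V/def2-TZVP//B3LYP-D3(BJ)/def2-SVP in the gas phase was 2.7 kcal/mol too high.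

What separates the two ends of the step? The calculation sets a -51.0 kcal/mol reaction energy between the separate, relaxed molecules of the two sides, in electronic energy at ωB97M-V/def2-TZVP//B3LYP-D3(BJ)/def2-SVP in the gas phase between them. What does the shape of the saddle point cost each partner? The electronic distortion energy of partner A at B3LYP-D3(BJ)/def2-SVP in the gas phase, 21.5 kcal/mol, is larger than that of partner B, 9.4 kcal/mol. Against that cost stands an electronic interaction energy of -17.7 kcal/mol between the two distorted partners at the transition state at B3LYP-D3(BJ)/def2-SVP in the gas phase. Which pairing of frontier orbitals lies closer? The gap from the HOMO of partner A to the LUMO of partner B at B3LYP-D3(BJ)/def2-SVP, 6.2 eV, is larger than the gap from the HOMO of partner B to the LUMO of partner A at B3LYP-D3(BJ)/def2-SVP, 4.6 eV.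

How long are the forming bonds at the saddle point? The optimised structure has C7-C4 measuring 2.20 Å at the transition state. The forecast of 2.22 Å for C7-C4 was 0.02 Å too long, which counts as a hit. At the nitrogen end, the same structure has N5-C3 measuring 2.26 Å. The forecast of 2.48 Å for N5-C3 was 0.22 Å too long. For scale, the closed ring has C7-C4 measuring 1.49 Å at the product end of the path and N5-C3 measuring 1.43 Å.

Lengths alone leave one question open, and charges and bond orders need a definition before they can address it. Charges are IAO charges and bond orders are Wiberg bond orders in the IAO basis, at B3LYP-D3(BJ)/def2-SVP. Which way has charge moved by the saddle point? Partner A has given up 0.04 e of charge at the transition state, and partner B has taken up 0.04 e of charge at the transition state. What do the bonds themselves show there? The computed structure has C7-C4 with a bond order of 0.32 at the transition state and N5-C3 with a bond order of 0.28. Among the bonds of the starting molecules, it has C7-N1 with a bond order of 1.26, C4-C3 with a bond order of 2.52 and N1-N5 with a bond order of 2.28. How far along the way do the new bonds stand? C7-C4 stands at 31% of its change in bond order, and N5-C3 stands at 25% of its change in bond order. On average the two forming bonds stand at 28% of their change in bond order. The blind forecast that the transition state would be early holds: the transition state is early.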